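In the step `COC(=O)O[CH:3]=[CH2:1].Fc1cc(F)cc([C:10](=[O:7])[O:6][OH:2])c1>>COC(=O)O[C@H:3]1[CH2:1][O:2]1.Fc1cc(F)cc([C:10]([OH:7])=[O:6])c1`, the bonds to be made are C1-O2, C3-O2 and H2-O7, and the bonds to be broken are O2-H2 and O2-O6. The step drawn here, read from left to right, is an epoxidation of an alkene by a peracid (the Prilezhaev reaction). O2 ends up bonded to both C1 and C3, and H2 ends up on O7. The drawn product `COC(=O)O[C@H:3]1[CH2:1][O:2]1` carries a three-membered ring of two carbons and one oxygen. The carbonate group stays attached at C3. The second product `[O:6]=[C:10]([OH:7])c1cc(F)cc(F)c1` is a carboxylic acid with two ring fluorines. C1-C3 drops to a single bond, C10-O7 drops to a single bond, and O6-C10 rises to a double bond.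

How high is the barrier at this one saddle point, and which number is meant when that barrier is quoted? How far apart do the kinds of energy place it? To fix the convention, what follows is electronic energy at ωB97M-V/def2-TZVP on geometries from B3LYP-D3(BJ)/def2-SVP in the gas phase wherever nothing else is named, with each barrier counted from the separated molecules. On this convention the step carries a barrier of 22.8 kcal/mol in electronic energy above the separated molecules at ωB97M-V/def2-TZVP//B3LYP-D3(BJ)/def2-SVP in the gas phase. The first correction is zero-point energy, and the calculation places the step at a barrier of 22.6 kcal/mol in electronic energy with zero-point energy above the separated molecules at ωB97M-V/def2-TZVP//B3LYP-D3(BJ)/def2-SVP in the gas phase. Going from electronic energy to electronic energy with zero-point energy at B3LYP-D3(BJ)/def2-SVP in the gas phase moves the barrier, counted from the separated molecules, by 0.2 kcal/mol, which counts as about the same. Enthalpy comes next, with a barrier of 22.6 kcal/mol in enthalpy above the separated molecules at ωB97M-V/def2-TZVP//B3LYP-D3(BJ)/def2-SVP in the gas phase. For harmonic free energy, the calculation has a barrier of 33.7 kcal/mol in free energy (harmonic, 1 atm) above the separated molecules at ωB97M-V/def2-TZVP//B3LYP-D3(BJ)/def2-SVP in the gas phase. Going from electronic energy to free energy (harmonic, 1 atm) at B3LYP-D3(BJ)/def2-SVP in the gas phase raises the barrier, counted from the separated molecules, by 10.9 kcal/mol.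

The treatment of low modes after Grimme places the entropy of each vibration between that of a harmonic oscillator and that of a free rotor, the softer the vibration the closer to the rotor, and leaves zero-point energy and enthalpy harmonic. With that treatment the step stands at a barrier of 35.9 kcal/mol in free energy (low modes after Grimme, 1 atm) above the separated molecules at ωB97M-V/def2-TZVP//B3LYP-D3(BJ)/def2-SVP in the gas phase. The standard state is the last choice. Harmonic vibrations at the other standard state give a barrier of 31.8 kcal/mol in free energy (harmonic, 1 M) above the separated molecules at ωB97M-V/def2-TZVP//B3LYP-D3(BJ)/def2-SVP in the gas phase. Low modes after Grimme at that standard state give a barrier of 34.0 kcal/mol in free energy (low modes after Grimme, 1 M) above the separated molecules at ωB97M-V/def2-TZVP//B3LYP-D3(BJ)/def2-SVP in the gas phase. Going from electronic energy to free energy (low modes after Grimme, 1 M) at B3LYP-D3(BJ)/def2-SVP in the gas phase raises the barrier, counted from the separated molecules, by 11.2 kcal/mol.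

Where does the step lead? The step shows a reaction energy of -55.9 kcal/mol in electronic energy between the minima at the two ends of the path at B3LYP-D3(BJ)/def2-SVP in the gas phase. The calculation finds a reaction energy of -56.3 kcal/mol in electronic energy between the minima at the two ends of the path at ωB97M-V/def2-TZVP//B3LYP-D3(BJ)/def2-SVP in the gas phase.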